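The forecaster could see the drawn structures, the bonds that change, the level and the medium, and it could see no number of the calculation. The step in front of it was this: `Cc1cccc[n:2]1.C/C=C/[CH2:4][Cl:7]>>C/C=C/[CH2:4][n+:2]1ccccc1C.[Cl-:7]`. The step drawn here, read from left to right, is a Menshutkin-type alkylation of an azine at nitrogen by an alkyl halide. Partner A is `Cc1cccc[n:2]1`, which bears N2, and partner B is `C/C=C/[CH2:4][Cl:7]`, which bears C4 and Cl7. The six-membered ring of partner A holds N2, and the ring carbon next to N2 bears a methyl group. In partner B, C4 is a methylene carbon that carries Cl7 and is joined to one end of the carbon-carbon double bond. N2-C4 forms and C4-Cl7 breaks.

What can a reader of structures say from that alone? The forecaster reasoned that charge would separate along the path, and it expected the surrounding medium to stabilise the transition state. It thought the double bond beside C4 would make that carbon more reactive than a saturated primary carbon. The methyl group beside N2 was expected to do two things: add electron density to the nucleophile and stand in the way of its approach. The forecaster judged the cost of that group to be moderate, and it concluded that the barrier would come from this balance. For the geometry, the forecaster pictured a fairly symmetric transition state. It expected C4-Cl7 to be stretched well beyond its normal length. The forecaster argued that a neutral nucleophile would bind late, and it expected N2-C4 to be still long. The forecaster judged that the products would gain from the medium, and it concluded that the transition state should be central.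

From here on the questions go to the calculation, and the first is how high the step stands. The level is B3LYP-D3(BJ)/ma-def2-SVP (with p functions on hydrogen) in a conductor-like polarizable continuum model of acetonitrile and the energies are given in electronic energy, unless something else is named; a barrier is counted from the complex of the two partners; the geometries were optimised in that medium too. The calculation gives an 8.1 kcal/mol barrier in electronic energy above the complex of the two partners at B3LYP-D3(BJ)/ma-def2-SVP (with p functions on hydrogen) in a conductor-like polarizable continuum model of acetonitrile. The blind forecast of 18.0 kcal/mol for the barrier in electronic energy above the complex of the two partners at B3LYP-D3(BJ)/ma-def2-SVP (with p functions on hydrogen) in a conductor-like polarizable continuum model of acetonitrile was 9.9 kcal/mol too high.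

What stands at the other end of the path? The step is assigned a -23.2 kcal/mol reaction energy in electronic energy between the minima at the two ends of the path at B3LYP-D3(BJ)/ma-def2-SVP (with p functions on hydrogen) in a conductor-like polarizable continuum model of acetonitrile.

Which pair of frontier orbitals lies closer? The gap from the HOMO of partner A to the LUMO of partner B, 6.4 eV, is larger than the gap from the HOMO of partner B to the LUMO of partner A, 6.1 eV.

Is there a genuine saddle point to measure at all? The optimised structure has a single imaginary frequency of 243i cm-1. Which bonds carry that motion? N2-C4 makes up 45% of the stretching of the two forming and breaking bonds in the imaginary mode, and C4-Cl7 makes up 55% of the stretching of the two forming and breaking bonds in the imaginary mode.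

The lengths need a starting point before they mean anything. For the breaking bond, the path opens with C4-Cl7 measuring 1.86 Å at the reactant end of the path, and then comes C4-Cl7 measuring 2.43 Å at the transition state. The forecast of 2.45 Å for C4-Cl7 was 0.02 Å too long, which counts as a hit.

The forming bond needs its own pair of readings. The path closes with N2-C4 measuring 1.50 Å at the product end of the path, set against N2-C4 measuring 2.43 Å at the transition state. The forecast of 2.10 Å for N2-C4 was 0.33 Å too short.

What of the angle at the carbon that changes partners? The saddle point has an angle N2-C4-Cl7 of 160° at the transition state.

Distances say nothing directly about electrons, and for those a convention has to be named: bond orders are Wiberg bond orders in the IAO basis and charges are IAO charges. Where does the charge sit, atom by atom? The path starts from a charge of -0.34 e on N2 at the reactant end of the path and reaches a charge of -0.25 e on N2 at the transition state. For the carbon, the pair of values is a charge of -0.20 e on C4 at the reactant end of the path and a charge of -0.07 e on C4 at the transition state. For the atom that leaves, the pair is a charge of -0.21 e on Cl7 at the reactant end of the path and a charge of -0.68 e on Cl7 at the transition state. Counted by whole molecules, partner A has given up 0.16 e of charge at the transition state, and partner B has taken up 0.16 e of charge at the transition state.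

One question remains: how far has each bond come at the saddle point? The calculation assigns N2-C4 with a bond order of 0.19 at the transition state and C4-Cl7 with a bond order of 0.39. N2-C4 stands at 20% of its change in bond order, and C4-Cl7 stands at 58% of its change in bond order. Along the path the bonds change in one stage, and along the path N2-C4 lags behind C4-Cl7. On average the two forming and breaking bonds stand at 39% of their change in bond order at the transition state, with a synchronicity of 0.52 at the transition state. The blind forecast that the transition state would be central does not hold: the transition state is early. On the same geometries the more reliable ωB97M-V/def2-TZVP gives this step a barrier of 17.7 kcal/mol and a reaction energy of -16.2 kcal/mol.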